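Which groups sit on or next to the reacting atoms of `[H]/N=[C:9](/[NH2:2])[CH:5](N)N>>N[CH2:5]N.N=[C:9]=[NH:2]`?

In the reactant `[H]/N=[C:9](/[NH2:2])[CH:5](N)N`, C5 carries one hydrogen and two amino groups, and its remaining bond goes to C9. C9 carries an imino group, drawn with a double bond from carbon to nitrogen, and the amino nitrogen N2, which bears two hydrogens, H2 among them. The drawing has no ring and no formal charge, and it holds two carbon atoms and four nitrogen atoms. The unit of C9 and its two nitrogens is an amidine, with C5 as the carbon attached to it.

A class means here the same pattern of bonds that form, break or change their order, between the same elements; its members are steps of two public data sets, computed anew.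

Which bonds have to break? Two of them: N2-H2 and C5-C9. H2 leaves the nitrogen, and the one carbon-carbon bond of the molecule is lost, so the reactant comes apart into two molecules. The two amino groups on C5 and the imino group on C9 stand on both sides of the arrow as drawn.

Where does H2 go? It goes to C5, at the far end of the broken carbon-carbon bond. At the saddle point the reacting atoms, C5, C9, N2 and H2, form a ring of four atoms.

What is new in the products? In `N[CH2:5]N`, methanediamine, the new bond is C5-H2: C5 now bears two hydrogens and two amino groups. In `N=[C:9]=[NH:2]`, a carbodiimide, C9-N2 rises to a double bond: C9 stands between two nitrogen atoms with a double bond to each, and N2 bears one hydrogen.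

On geometries from B3LYP-D3(BJ)/def2-SVP throughout: electronic energies in the gas phase, with barriers from the minimum at the reactant end of the path. 96.4 kcal/mol at M06-2X/def2-TZVP, 97.8 kcal/mol at ωB97M-V/def2-TZVP: this step's barrier moves by +1.4 kcal/mol between the two. Its class, 175 steps computed alike, has a median of -0.5 kcal/mol for that change, with eight of ten from -2.0 kcal/mol to +0.7 kcal/mol: this step lies over the upper end of that span. The class's median move, -0.5 kcal/mol, is small: what counts on a next step of this class computed alike is the allowance: the barrier at M06-2X/def2-TZVP with the median added came within 1.5 kcal/mol of the barrier at ωB97M-V/def2-TZVP in eight of ten or more of these steps. For this step the sum is 95.9 kcal/mol and the barrier at ωB97M-V/def2-TZVP 97.8 kcal/mol: 1.9 kcal/mol apart, outside the allowance; without the median added the miss is 1.4 kcal/mol; this step is one of the 175 steps counted.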